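`C[C:5](=O)[O:2]/[CH:4]=[C:1](/c1ccncc1)[C:6](C)=[O:8]>>C[C:5](=O)[O:8]/[C:6](C)=[C:1](/c1ccncc1)[CH:4]=[O:2]`

`C[Si](C)(C)O/[C:1](=[CH:4]/[O:2][C:5](C)=O)[C:6](C)=[O:8]>>C[Si](C)(C)O/[C:1]([CH:4]=[O:2])=[C:6](\C)[O:8][C:5](C)=O`

The two reactions drawn here belong to one class: read from left to right, each is a 1,5-shift of an acyl group between the two oxygens of an enol ester of a 1,3-dicarbonyl compound.

What stays the same in the 4-pyridyl member and the trimethylsiloxy member is the reacting chain O2, C4, C1, C6, O8. Each reactant is an enol ester. O2 carries an acetyl group through its carbonyl carbon C5 and is joined to C4, which bears one hydrogen. C4 is double-bonded to C1, and C1 is joined to C6, the carbonyl carbon of a methyl ketone whose oxygen is O8.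

In both reactions the bond O8-C5 forms and the bond O2-C5 breaks, so the acetyl group ends on O8. Along the chain, C1-C4 drops to a single bond, C6-C1 rises to a double bond, O8-C6 drops to a single bond and C4-O2 rises to a double bond.

The one group that is changed stands on C1, the middle carbon of the chain. In the 4-pyridyl member it is a pyridine ring, bonded through the ring carbon opposite the nitrogen; in the trimethylsiloxy member it is a trimethylsiloxy group, bonded through its oxygen. C1 is no partner in O8-C5 or O2-C5: it lies two bonds from O2 and two bonds from O8.

Each product is again an enol ester. O8 carries the acetyl group and is joined to C6, which keeps its methyl group and is double-bonded to C1. C1 bears the changed group and a formyl group, made up of C4, its hydrogen and O2.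

The two barriers have one kind of zero: the reactant at its lowest located minimum; gaps of 1.0 kcal/mol or less are left uncalled; the geometries come from B3LYP-D3(BJ)/def2-SVP for both levels; the numbers compared are electronic energies in the gas phase. At M06-2X/def2-TZVP one finds a barrier of 19.8 kcal/mol for the 4-pyridyl member and of 21.8 kcal/mol for the trimethylsiloxy member; between the two lies a gap of 2.0 kcal/mol, the 4-pyridyl member being the lower. At ωB97M-V/def2-TZVP, the 4-pyridyl member has a barrier of 17.4 kcal/mol and the trimethylsiloxy member one of 19.3 kcal/mol: the 4-pyridyl member has the lower one, by 1.9 kcal/mol. The change from M06-2X/def2-TZVP to ωB97M-V/def2-TZVP moves the 4-pyridyl member's barrier by -2.4 kcal/mol and the trimethylsiloxy member's by -2.5 kcal/mol; the gap between the two, counted as the trimethylsiloxy member's barrier less the 4-pyridyl member's, changes from +2.0 kcal/mol to +1.9 kcal/mol, by 0.1 kcal/mol. With 311 pairs of 235 reactions of this class counted, 2.3 kcal/mol is the median size of a barrier's move and 0.2 kcal/mol that of a gap's; eight of ten gaps move by 0.4 kcal/mol or less; where the gap is called at M06-2X/def2-TZVP, in 170 pairs, the order holds at ωB97M-V/def2-TZVP in 158, turns in none and is too close to call in 12; the count holds this pair too. Turning to a further pair of the class, carry the gap over from M06-2X/def2-TZVP to ωB97M-V/def2-TZVP unchanged and allow 0.4 kcal/mol, which covers eight cases of ten; the barriers themselves move at least twice as far: 2.3 kcal/mol in the median against 0.2 kcal/mol; what is counted is how the change of level carries through a pair, not the error of either level. Here the gap moves by 0.1 kcal/mol and so lies within the 0.4 kcal/mol that eight of ten keep; the 4-pyridyl member has the lower barrier at M06-2X/def2-TZVP and at ωB97M-V/def2-TZVP alike: the order holds.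

How often such an estimate holds was counted on some computed cases of the class; for further cases it may hold less often.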